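`O=[c:5]1[o:7][c:3](-c2ccc(-c3cccc(F)c3)o2)[n:1][s:6]1`

In the reactant a five-membered ring links C3, N1, S6, C5 and O7 in that order. C3 carries a furan ring, and that furan in turn bears a fluorophenyl group. C5 carries an exocyclic carbonyl oxygen and is bonded to O7 and S6, while N1 stands between C3 and S6. The step as drawn is `O=[c:5]1[o:7][c:3](-c2ccc(-c3cccc(F)c3)o2)[n:1][s:6]1>>O=[C:5]=[O:7].Fc1cccc(-c2ccc([C:3]#[N+:1][S-:6])o2)c1`. As drawn, from left to right, this step is a loss of carbon dioxide from a 1,3,4-oxathiazol-2-one to a nitrile sulfide. Two ring bonds break, C3-O7 and S6-C5. C5 and O7 leave with the carbonyl oxygen as carbon dioxide, and C5-O7 rises to a double bond. C3, N1 and S6 remain joined in the nitrile sulfide, and C3-N1 rises to a triple bond.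

From the structures alone, one would expect both bonds to break through a single transition state. The forecaster reasoned that the fragments would separate directly afterwards, so the path should run in one stage. The forecaster argued that S6-C5 was the longer and weaker bond, and it expected that bond to lead. C3-O7 was thought to be stiffer and to share in conjugation with the furan ring, so it should lag until the carbon dioxide fragment swung away. The group on C3 was thought to lower the barrier somewhat by delocalizing the developing dipole. The forecaster reasoned that the nitrile sulfide was a high-energy fragment, and it expected a nearly thermoneutral step with the transition state central between reactant and products.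

For the energies of this case, what follows is electronic energy at B3LYP-D3(BJ)/def2-SVP in the gas phase wherever nothing else is named, with each barrier counted from the minimum at the reactant end of the path. Bond orders are Wiberg bond orders in the IAO basis and charges are IAO charges. As to the shape of the profile, the blind forecast that the path would run in one stage holds: the path has a single stage.

Where does the transition state lie? The transition state comes at 49% of the stretch of the path in which the bonds change. The bonds to look at there are C3-O7 and S6-C5, and at 49% of the stretch of the path in which the bonds change the electronic energy at B3LYP-D3(BJ)/def2-SVP in the gas phase is 35.2 kcal/mol above the minimum at the reactant end of the path, with C3-O7 at 2.03 Å (bond order 0.28), S6-C5 at 2.21 Å (0.52). The blind forecast that the transition state would be central does not hold: judged by how far the bond changes have come at the transition state, 62% on average (under 40% early, over 60% late), the transition state is late; the per cent of the stretch says where it lies on the way, which is another measure.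

How high is this saddle point? The calculation gives a 43.4 kcal/mol barrier in electronic energy above the minimum at the reactant end of the path at ωB97M-V/def2-TZVP//B3LYP-D3(BJ)/def2-SVP in the gas phase; beside it stands a 35.2 kcal/mol barrier in electronic energy above the minimum at the reactant end of the path at B3LYP-D3(BJ)/def2-SVP in the gas phase. The blind forecast of 33.0 kcal/mol for the barrier in electronic energy above the minimum at the reactant end of the path at B3LYP-D3(BJ)/def2-SVP in the gas phase came out 2.2 kcal/mol too low.

Do the two bonds change together or one after the other? The blind forecast that S6-C5 would change before C3-O7 along the path does not hold: along the path S6-C5 lags behind C3-O7. C3-O7 reaches half of its change at 34% of the stretch of the path in which the bonds change, and S6-C5 reaches half of its change at 49% of that stretch. At the transition state, S6-C5 is less advanced than C3-O7.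

For C3-O7 and S6-C5 the path then goes on, and at 98% of the stretch of the path in which the bonds change the electronic energy at B3LYP-D3(BJ)/def2-SVP in the gas phase is 20.0 kcal/mol above the minimum at the reactant end of the path, with C3-O7 at 2.46 Å (bond order 0.02), S6-C5 at 2.69 Å (0.10). The point at 98% of that stretch is not the path's end: its energy stands 12.3 kcal/mol above the minimum at the product end of the path. The step shows a reaction energy in electronic energy between the minima at the two ends of the path at B3LYP-D3(BJ)/def2-SVP in the gas phase that comes to 7.7 kcal/mol. At this level and between these minima, the step is more uphill than the nearly thermoneutral one that the forecaster expected. With the geometries unchanged, a better level, ωB97M-V/def2-TZVP, gives this step a reaction energy of +17.9 kcal/mol.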